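`CO[C:2]([O:8][C@H:5](C(F)(F)F)[CH:3]=[CH2:1])=[CH2:4]>>CO[C:2](=[O:8])[CH2:4][CH2:1]/[CH:3]=[CH:5]\C(F)(F)F`

`CO[C:2]([O:8][C@H:5](Cl)[CH:3]=[CH2:1])=[CH2:4]>>CO[C:2](=[O:8])[CH2:4][CH2:1]/[CH:3]=[CH:5]\Cl`

One class holds both reactions shown: taken from left to right as drawn, either one is a Claisen-type [3,3]-sigmatropic rearrangement of an allyl vinyl or allyl aryl ether, sulfide or amine.

The single change between the two structures is the group on C5: the trifluoromethyl member carries a trifluoromethyl group there, the chloro member a chlorine atom. On the left-hand side of each reaction stands an open-chain ether. C2 bears a methoxy group and is doubly bonded to the methylene end C4. O8 links C2 to C5, and C5 also bears a vinyl unit, in which C3 is doubly bonded to the methylene end C1. On the right-hand side stands a methyl ester, with O8 as its carbonyl oxygen and a carbon chain that ends in C5. In both reactions, C4-C1 is a new bond on the right-hand side, and O8-C5 is lost. C2-O8 rises to a double bond and C4-C2 drops to a single bond. C3-C1 drops to a single bond and C5-C3 rises to a double bond. In each member the changed group stands directly on C5, an atom whose bonds change, on both sides of the reaction: on the left-hand side C5 is bonded to O8 and C3, on the right-hand side to C3 alone.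

Gas phase and electronic energy are common to the four reaction energies; which member has the lower, that is the more negative, reaction energy is said only for differences above 1.0 kcal/mol; the four numbers rest on the structures optimised at B3LYP-D3(BJ)/def2-SVP; a reaction energy is, for both members, the difference between the reactant and the product, each at its lowest located minimum, left-hand side subtracted from right-hand side.

For the reaction energy at B3LYP-D3(BJ)/def2-SVP the calculation returns -37.3 kcal/mol for the trifluoromethyl member and -35.2 kcal/mol for the chloro member: a difference of 2.1 kcal/mol, and the trifluoromethyl member lies lower.

The trifluoromethyl member has a reaction energy of -37.2 kcal/mol at ωB97M-V/def2-TZVP, the chloro member one of -35.8 kcal/mol, so that the trifluoromethyl member lies 1.4 kcal/mol lower.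

Subtracting the trifluoromethyl member's reaction energy from the chloro member's gives the energy of a formal exchange: the chloro member's reaction forwards, the trifluoromethyl member's backwards.

As the level changes, the trifluoromethyl member's reaction energy shifts by +0.1 kcal/mol, the chloro member's by -0.6 kcal/mol: the difference goes from +2.1 kcal/mol to +1.4 kcal/mol, a change of 0.7 kcal/mol.

The count for this class covers 1,459 pairs built from 1,490 reactions: the median shift of a reaction energy is 1.1 kcal/mol in size, the median change of a difference 0.7 kcal/mol; eight in ten differences change by 1.5 kcal/mol or less; for the 1,071 pairs that can be ranked at B3LYP-D3(BJ)/def2-SVP, the ranking at ωB97M-V/def2-TZVP is the same in 929, reversed in 1 and too close to call in 141; this pair was itself counted.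

In the case of one more pair from this class, carry the difference at B3LYP-D3(BJ)/def2-SVP over unchanged; eight times out of ten the difference at ωB97M-V/def2-TZVP lies within 1.5 kcal/mol of that; of the 1,071 ranked pairs the ranking survives in 929; the 0.7 kcal/mol of a difference compares with 1.1 kcal/mol for a reaction energy on its own: larger, though not double; the 1.5 kcal/mol reflects how the differences scatter, not how accurate either level is.

This pair's own difference changes by 0.7 kcal/mol between the two settings, within the rule's 1.5 kcal/mol; and the trifluoromethyl member keeps the lower reaction energy from B3LYP-D3(BJ)/def2-SVP to ωB97M-V/def2-TZVP.

How often such an estimate holds was counted on some computed cases of the class; for further cases it may hold less often.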